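`Cl/[CH:7]=[CH:6]\[CH:8]=[CH2:3].c1coc([CH:9]=[O:5])n1>>Cl[C@H:7]1[CH:6]=[CH:8][CH2:3][C@@H:9](c2ncco2)[O:5]1`

`Cl/[CH:7]=[CH:6]\[CH:8]=[CH2:3].FC(F)[CH:9]=[O:5]>>FC(F)[C@H:9]1[CH2:3][CH:8]=[CH:6][C@@H:7](Cl)[O:5]1`

One class holds both reactions shown: taken from left to right as drawn, either one is a hetero-Diels-Alder reaction of a diene with a heterodienophile.

One thing separates the two structures: the group on C9, an oxazol-2-yl ring in the oxazol-2-yl member and a difluoromethyl group in the difluoromethyl member. On the left-hand side of each reaction stand two molecules: the same open-chain diene, with chlorine on C7 and its double bonds at C6-C7 and C3-C8, and an aldehyde whose carbon C9 is double-bonded to O5. On the right-hand side stands one molecule, built on a six-membered ring of C3, C8, C6, C7, O5 and C9. The bond changes as drawn are the same in both members. Two bonds are new on the right-hand side: C3-C9 and C7-O5. C9-O5 drops to a single bond, C6-C7 drops to a single bond, and C3-C8 drops to a single bond. C8-C6 rises to a double bond. On the left-hand side the changed group stands directly on C9, the aldehyde carbon, an atom whose bonds change. On the right-hand side it stands on that same atom, now a ring carbon bonded to C3 and O5.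

Lower means further towards the negative; at 1.0 kcal/mol or less apart, two reaction energies are too close to call; right-hand side less left-hand side, taken between the separate, relaxed molecules of the two sides: that is either member's reaction energy; the four numbers rest on the structures optimised at B3LYP-D3(BJ)/def2-SVP, on which the harmonic frequencies are computed at the same level; the four reaction energies are computed at B3LYP-D3(BJ)/def2-SVP for the gas phase; a molecule's zero-point-corrected energy takes in, beside the electronic energy, the energy that its harmonic vibrations keep at absolute zero.

In electronic energy the oxazol-2-yl member shows a reaction energy of -30.0 kcal/mol, the difluoromethyl member one of -33.9 kcal/mol; the difference comes to 3.9 kcal/mol, and the lower value belongs to the difluoromethyl member.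

For the reaction energy in the zero-point-corrected energy the calculation returns -25.1 kcal/mol for the oxazol-2-yl member and -28.7 kcal/mol for the difluoromethyl member; the difluoromethyl member's reaction energy is the lower of the two, by 3.6 kcal/mol.

On paper, the difluoromethyl member's reaction forwards and the oxazol-2-yl member's backwards add up to an exchange, whose energy is the difluoromethyl member's reaction energy less the oxazol-2-yl member's.

The shifts from electronic energy to the zero-point-corrected energy are +4.9 kcal/mol (the oxazol-2-yl member) and +5.2 kcal/mol (the difluoromethyl member); the difference was -3.9 kcal/mol and becomes -3.6 kcal/mol: a change of 0.3 kcal/mol.

For this class the count runs over 1,373 pairs, which draw on 1,245 reactions: this change of the kind of energy shifts a reaction energy by 5.4 kcal/mol and the difference within a pair by 0.2 kcal/mol, median sizes; in eight pairs out of ten the difference changes by at most 0.4 kcal/mol; a lower member is named in electronic energy in 977 pairs; in the zero-point-corrected energy that member stays lower in 948, gives way in none, and the call is too close in 29; this pair is one of the pairs counted for the class.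

Given a further pair from this class, no correction is applied: the difference in electronic energy is taken over in the zero-point-corrected energy, and eight times out of ten that misses by 0.4 kcal/mol or less; of the 977 ranked pairs the ranking survives in 948; single reaction energies are shifted at least twice as much, 5.4 kcal/mol against 0.2 kcal/mol in the median; what is measured is the change of the kind of energy, not the error of the harmonic treatment.

For this pair the rule is off by 0.3 kcal/mol, a miss within the 0.4 kcal/mol that covers eight pairs in ten; the ranking is the same both times: the difluoromethyl member lies lower in electronic energy and in the zero-point-corrected energy.

How often such an estimate holds was counted on some computed cases of the class; for further cases it may hold less often.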